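`CCC(C)(C)[C:9]#[CH:6].Cl[B:4](Cl)[Cl:2]>>CCC(C)(C)/[C:9](=[CH:6]/[B:4](Cl)Cl)[Cl:2]`

`CC(C)(OC(F)(F)F)[C:9]#[CH:6].Cl[B:4](Cl)[Cl:2]>>CC(C)(OC(F)(F)F)/[C:9](=[CH:6]/[B:4](Cl)Cl)[Cl:2]`

The two reactions shown share their class: either one, taken from left to right as drawn, is a haloboration of an alkyne, boron and the halogen adding to one side over four centres.

Same in both: one molecule on the left-hand side is boron trichloride, and the other is a terminal alkyne, with hydrogen on C6 and, on C9, a carbon that carries two methyl groups and one further group. The right-hand side of each reaction is a single molecule, an alkene. Compared with the left-hand side, it has two new bonds, C6-B4 and C9-Cl2, and B4-Cl2 is lost, so boron ends up with two chlorines and Cl2 ends up on C9. C6-C9 is a triple bond on the left-hand side and a double bond on the right-hand side. As drawn, B4 and Cl2 stand on the same side of that double bond. The one group that is changed is that further group: an ethyl group in the ethyl member, and a trifluoromethoxy group, bonded through its oxygen, in the trifluoromethoxy member. On both sides of each reaction it sits on the carbon next to C9, so the group is attached one carbon away from C9 and two carbons away from C6.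

One definition serves both members: right-hand side less left-hand side, taken between the separate, relaxed molecules of the two sides; reactants and products keep the structures optimised at B3LYP-D3(BJ)/def2-SVP, where their harmonic frequencies are computed as well; the level B3LYP-D3(BJ)/def2-SVP and the gas phase are common to the four reaction energies; lower means more negative or less positive, and a lower member is named only where the two differ by more than 1.0 kcal/mol; free energy is meant at 298.15 K, with each molecule as an ideal gas at 1 atm; both reactions join two molecules into one; the entropy lost with the free motion of two molecules enters only the free energy, with a plus sign.

In electronic energy, -23.4 kcal/mol is computed as the reaction energy of the ethyl member, -24.4 kcal/mol as that of the trifluoromethoxy member; neither is named as the lower, since 1.0 kcal/mol is too close to call.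

The ethyl member has a reaction energy of -9.2 kcal/mol in free energy, the trifluoromethoxy member one of -10.4 kcal/mol, so that the trifluoromethoxy member lies 1.2 kcal/mol lower.

Run the trifluoromethoxy member's reaction forwards and the ethyl member's backwards, on paper: the energy of that exchange is the trifluoromethoxy member's reaction energy less the ethyl member's.

The ethyl member's reaction energy shifts by +14.2 kcal/mol between electronic energy and free energy; the trifluoromethoxy member's shifts by +14.0 kcal/mol; with its sign, the difference is -1.0 kcal/mol before and -1.2 kcal/mol after the change, 0.2 kcal/mol apart.

In this class, where 33 pairs of 38 reactions are counted, by size, reaction energies shift by 13.7 kcal/mol in the median and differences change by 0.3 kcal/mol; eight in ten differences change by no more than 0.9 kcal/mol; of 23 pairs with a lower member in electronic energy, that member is still the lower in free energy in 22, the other one in none, and the call is too close in 1; the pairs counted for the class include this pair.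

Looking ahead to the next pair of this class, carry the difference in electronic energy over unchanged; eight times out of ten the difference in free energy lies within 0.9 kcal/mol of that; the lower member stays the lower in 22 of 23 pairs that can be ranked; single reaction energies are shifted at least twice as much, 13.7 kcal/mol against 0.3 kcal/mol in the median; whether the harmonic treatment is right in itself, these counts do not say.

This pair's own difference changes by 0.2 kcal/mol between the two settings, within the rule's 0.9 kcal/mol; and a ranking is possible in free energy (the trifluoromethoxy member lower) but not in electronic energy.

How often such an estimate holds was counted on some computed cases of the class; for further cases it may hold less often.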